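Notes to self on one cycloaddition and what its barrier comes out as at several levels.

Start from the drawings. The diene is `Cl/[CH:9]=[CH:5]\[CH:6]=[CH2:1]`: a chlorine sits on C9, the other terminus C1 is a plain methylene end, and C5 and C6 are the inner carbons. The alkene partner is `CN(C)C(=O)[CH:8]=[CH2:4]`: the dimethylamide group hangs on C8, and C4 is an unsubstituted methylene end. The product is `CN(C)C(=O)[C@H:8]1[C@H:9](Cl)[CH:5]=[CH:6][CH2:1][CH2:4]1`, a six-membered carbocycle in which the chlorine-bearing carbon and the amide-bearing carbon are neighbours.

Bond bookkeeping from the drawings: C1-C4 forms and C9-C8 forms. C6-C5 rises to a double bond. C1-C6 drops to a single bond, C5-C9 drops to a single bond, and C4-C8 drops to a single bond. At the saddle point the reacting atoms form a ring of six atoms; the diene is s-cis and the approach is endo.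

The saddle point and the minima on both sides were optimised at B3LYP-D3(BJ)/def2-SVP; every other level is a single point on those structures. Convention for what comes next: energies are given in electronic energy at B3LYP-D3(BJ)/def2-SVP in the gas phase, unless something else is named, and a barrier is counted from the separated molecules.

Questions to keep open. How high is the barrier at the level of the geometries? What does each of the other levels give for the same structures? How large is each shift against the geometries' own level?

Barriers, going through the level names in turn. The optimisation level itself yields a 14.1 kcal/mol barrier in electronic energy above the separated molecules at B3LYP-D3(BJ)/def2-SVP in the gas phase. Next in the list comes a 26.4 kcal/mol barrier in electronic energy above the separated molecules at B3LYP/6-31G(d)//B3LYP-D3(BJ)/def2-SVP in the gas phase. The third entry is an 18.2 kcal/mol barrier in electronic energy above the separated molecules at M06-2X/6-311+G(d,p)//B3LYP-D3(BJ)/def2-SVP in the gas phase. Then there is a 21.3 kcal/mol barrier in electronic energy above the separated molecules at ωB97M-V/def2-TZVP//B3LYP-D3(BJ)/def2-SVP in the gas phase. The remaining level has a 21.1 kcal/mol barrier in electronic energy above the separated molecules at ωB97X-D/6-311+G(d,p)//B3LYP-D3(BJ)/def2-SVP in the gas phase.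

Reaction energies, same order. For the optimisation level I note a reaction energy in electronic energy between the separate, relaxed molecules of the two sides at B3LYP-D3(BJ)/def2-SVP in the gas phase that comes to -48.0 kcal/mol. The single points start with a reaction energy in electronic energy between the separate, relaxed molecules of the two sides at B3LYP/6-31G(d)//B3LYP-D3(BJ)/def2-SVP in the gas phase that comes to -39.2 kcal/mol. After that stands a reaction energy in electronic energy between the separate, relaxed molecules of the two sides at M06-2X/6-311+G(d,p)//B3LYP-D3(BJ)/def2-SVP in the gas phase that comes to -49.6 kcal/mol. The fourth value is a reaction energy in electronic energy between the separate, relaxed molecules of the two sides at ωB97M-V/def2-TZVP//B3LYP-D3(BJ)/def2-SVP in the gas phase that comes to -49.1 kcal/mol. Closing this set is a reaction energy in electronic energy between the separate, relaxed molecules of the two sides at ωB97X-D/6-311+G(d,p)//B3LYP-D3(BJ)/def2-SVP in the gas phase that comes to -50.6 kcal/mol.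

Now the shifts of the barrier, same order again. In electronic energy in the gas phase, the change from B3LYP-D3(BJ)/def2-SVP to B3LYP/6-31G(d)//B3LYP-D3(BJ)/def2-SVP raises the barrier, counted from the separated molecules, by 12.3 kcal/mol. In electronic energy in the gas phase, the change from B3LYP-D3(BJ)/def2-SVP to M06-2X/6-311+G(d,p)//B3LYP-D3(BJ)/def2-SVP raises the barrier, counted from the separated molecules, by 4.2 kcal/mol. In electronic energy in the gas phase, the change from B3LYP-D3(BJ)/def2-SVP to ωB97M-V/def2-TZVP//B3LYP-D3(BJ)/def2-SVP raises the barrier, counted from the separated molecules, by 7.3 kcal/mol. In electronic energy in the gas phase, the change from B3LYP-D3(BJ)/def2-SVP to ωB97X-D/6-311+G(d,p)//B3LYP-D3(BJ)/def2-SVP raises the barrier, counted from the separated molecules, by 7.0 kcal/mol.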